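Question: how high is the barrier of this step, and which numbers can be quoted for its one saddle point?

The ring of atoms in which the bonds change belongs to the reaction `C[C:9](C)=[N+:8]=[N-:5].COC[C:1]#[N:7]>>COC[C:1]1=[N:7][N:5]=[N:8][C:9]1(C)C`, and it holds five atoms: C9, N8, N5, N7 and C1. C9 carries two methyl groups and is bonded to N8, which is bonded to the terminal N5. C1 carries the methoxymethyl group and is triple-bonded to N7. The step drawn here, read from left to right, is a 1,3-dipolar cycloaddition of a diazo compound to a cyano group. Two bonds form: C9-C1 joins the two carbon ends, and N5-N7 joins the two nitrogen ends. C9-N8 drops to a single bond, and C1-N7 drops to a double bond. Which kind of energy does a barrier for this step belong to, and from which zero is it counted? How far does each choice move the number?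

The setting, unless another is named: electronic energy, ωB97M-V/def2-TZVP//B3LYP-D3(BJ)/def2-SVP, the gas phase, with a barrier measured from the separated molecules. The step has a barrier of 16.3 kcal/mol in electronic energy above the separated molecules at ωB97M-V/def2-TZVP//B3LYP-D3(BJ)/def2-SVP in the gas phase. The other kinds of energy now come in turn, each for the same saddle point. Zero-point energy comes in with a barrier of 17.6 kcal/mol in electronic energy with zero-point energy above the separated molecules at ωB97M-V/def2-TZVP//B3LYP-D3(BJ)/def2-SVP in the gas phase. Enthalpy comes in with a barrier of 16.8 kcal/mol in enthalpy above the separated molecules at ωB97M-V/def2-TZVP//B3LYP-D3(BJ)/def2-SVP in the gas phase. Free energy brings a barrier of 30.2 kcal/mol in free energy (harmonic, 1 atm) above the separated molecules at ωB97M-V/def2-TZVP//B3LYP-D3(BJ)/def2-SVP in the gas phase. The treatment of low modes after Grimme places the entropy of each vibration between that of a harmonic oscillator and that of a free rotor, the closer to the rotor the softer the vibration, and it leaves zero-point energy and enthalpy harmonic. That treatment brings a barrier of 30.7 kcal/mol in free energy (low modes after Grimme, 1 atm) above the separated molecules at ωB97M-V/def2-TZVP//B3LYP-D3(BJ)/def2-SVP in the gas phase. The standard state is the next thing to vary. The harmonic treatment then comes to a barrier of 28.3 kcal/mol in free energy (harmonic, 1 M) above the separated molecules at ωB97M-V/def2-TZVP//B3LYP-D3(BJ)/def2-SVP in the gas phase. The treatment after Grimme comes to a barrier of 28.8 kcal/mol in free energy (low modes after Grimme, 1 M) above the separated molecules at ωB97M-V/def2-TZVP//B3LYP-D3(BJ)/def2-SVP in the gas phase.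

All of these count from the separated molecules. The other starting point is the complex that the two partners form. This zero brings a barrier of 21.8 kcal/mol in electronic energy above the complex of the two partners at ωB97M-V/def2-TZVP//B3LYP-D3(BJ)/def2-SVP in the gas phase. Its counterpart in the treatment after Grimme is a barrier of 24.5 kcal/mol in free energy (low modes after Grimme, 1 M) above the complex of the two partners at ωB97M-V/def2-TZVP//B3LYP-D3(BJ)/def2-SVP in the gas phase. How far apart do the two zeros lie? Counted from the complex of the two partners the barrier in electronic energy at B3LYP-D3(BJ)/def2-SVP in the gas phase is 6.9 kcal/mol higher than counted from the separated molecules. One caution: in a basis of this size each partner borrows the other's basis functions once the two are close, which lowers the complex and the transition state by a few kcal/mol against the separated molecules (basis-set superposition).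

Where does the step lead? The step has a reaction energy that comes to -7.5 kcal/mol in electronic energy between the minima at the two ends of the path at B3LYP-D3(BJ)/def2-SVP in the gas phase. It also has a reaction energy that comes to -13.6 kcal/mol in electronic energy between the minima at the two ends of the path at ωB97M-V/def2-TZVP//B3LYP-D3(BJ)/def2-SVP in the gas phase.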